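Study note on one step, structures first: `[C@@H]12N(C([C@@H]2[C@H](O)C)=O)C(=C(c2sc3c([n+]([C@@H]4C[N:9]([C@H](C(=O)OC)C4)CCC[CH2:2][Br:5])cn3c2)SC)[C@@H]1C)C([O-])=O>>[C@@H]([C@@H]1[C@H]2[C@@H](C)C(c3cn4c[n+](c(SC)c4s3)[C@H]3C[C@@H](C(=O)OC)[N+:9]4(CCC[CH2:2]4)C3)=C(C([O-])=O)N2C1=O)(O)C.[Br-:5]`.

On seeing these structures the forecaster thought of charge: this quaternisation would create it, and the departing bromide would sit bare in the gas phase. The drawing shows a displacement of bromide by an amine of the same chain, which closes a ring. N9 carries the four-carbon arm, with C2 at its end bonded to Br5. Between the two drawn sides, N9-C2 forms and C2-Br5 breaks. The ring that holds N9 also bears the ester group, on the carbon next to N9, and a cationic ring system bonded through its nitrogen.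

The forecaster expected the four-carbon chain to pay some angle distortion for a nearly collinear approach. It reasoned that the ester group and the cationic ring would weaken N9 as a nucleophile. It reasoned as well that the field of the cationic ring could stabilise the emerging bromide. The forecaster judged these effects to be roughly in balance. The barrier should then sit near that of a simple tertiary amine and a primary bromide. The forecaster reasoned that charge separation would need substantial breaking of C2-Br5. The forming N9-C2 bond should be fairly short at a late transition state.

Now the calculation. The source of both geometries and energies is OrbMol v2, which is a neural network potential. The measure is gas-phase electronic energy, from the minimum at the start of the path. Between its two sides the step carries a reaction energy of -6.1 kcal/mol from one end of the path to the other, the products staying together as an ion pair. For the climb itself, the computed value is a 31.2 kcal/mol barrier. The blind forecast of 25.0 kcal/mol for the barrier ended up 6.2 kcal/mol too low. The barrier is that of one initial conformer.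

Next, the saddle point itself. GFN2-xTB gave the Wiberg bond orders. The calculation gives an N9-C2 bond order of 0.35 at the transition state and a C2-Br5 bond order of 0.52.

Then the lengths, with the carbon-bromine bond taken up here. The optimised structures have C2-Br5 of length 1.95 Å at the reactant end of the path and C2-Br5 measuring 2.55 Å at the transition state. The forecast of 2.55 Å for C2-Br5 proved right to the printed digit.

Now the new bond to nitrogen. On this side the computed geometries hold N9-C2 measuring 1.51 Å at the product end of the path and N9-C2 measuring 1.96 Å at the transition state. The forecast of 2.05 Å for N9-C2 was 0.09 Å too long. The potential imitates ωB97M-V/def2-TZVPD.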